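On seeing the open chain `C/[N:7]=[C:4](C)/[C:5](N)=[C:6](/C)N` beside the ring `C[N:7]1[C:4](C)=[C:5](N)[C@:6]1(C)N`, the forecaster thought of a thermal ring closure of a four-atom conjugated unit. The forecaster reasoned that only one bond is made and none is given up. It reasoned that the cost would be the bending of an open chain into a four-membered ring plus the loss of conjugation in the chain. The forecaster judged that the exchange of one pi bond for one sigma bond would repay this cost only in part. The closed isomer was expected to lie above the open one, and the transition state was therefore expected to look like the product. The forecaster thought that the amino group on the carbon that becomes tetrahedral would loosen the neighbouring double bond and ease the twisting of the chain terminus. The forecaster concluded that the substituents would trim the barrier only slightly, and that the climb should remain a demanding one. The forming bond was expected to be short at the transition state, as a product-like geometry would require.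

The drawn structures give the bookkeeping. In the reactant N7 is doubly bonded to C4, C4 is singly bonded to C5, and C5 is doubly bonded to C6. N7 bears a methyl group, C4 a methyl group, C5 an amino group, and C6 both a methyl and an amino group. In the product the new bond C6-N7 forms and a ring of four atoms results. C5-C6 drops to a single bond, C5-C4 rises to a double bond, and C4-N7 drops to a single bond. The four reacting atoms also make up a ring of four atoms at the transition state.

The geometry comes next, and the calculation places C6-N7 at 2.20 Å at the transition state. For what follows, bond orders are Wiberg bond orders in the IAO basis and charges are IAO charges, at B3LYP-D3(BJ)/def2-SVP on the data set's geometries. The calculation gives a bond order of 0.36 for C6-N7 at the transition state, and on its share of change: C6-N7 stands at 33% of its change in bond order. For the rest of the ring the calculation gives a bond order of 1.11 for C5-C6, a bond order of 1.44 for C5-C4 and a bond order of 1.39 for C4-N7. At the two atoms that join, the calculation finds 0.24 e on C6 and -0.38 e on N7.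

The question of height needs a convention: barriers are counted from the reactant as the data set optimised it on its own; unless something else is named they are given in electronic energy, in the gas phase, at B3LYP-D3/TZVP. The energies are the RGD1 data set's own, at B3LYP-D3/TZVP; the set assigned the saddle point to this reaction with a trained classifier and reports no path followed from it at a DFT level; bond orders and charges are ours, at B3LYP-D3(BJ)/def2-SVP on the data set's geometries. For the closure the calculation gives a barrier in electronic energy at B3LYP-D3/TZVP in the gas phase (above the reactant as the data set optimised it on its own) that comes to 42.1 kcal/mol. Between the two sides it gives a reaction energy of 20.8 kcal/mol in electronic energy at B3LYP-D3/TZVP in the gas phase (between the molecules of the two sides, each as the data set optimised it on its own). For the reopening of the ring it gives a reverse barrier of 21.3 kcal/mol in electronic energy at B3LYP-D3/TZVP in the gas phase (above the product as the data set optimised it on its own).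

The verdicts can now be set down item by item. On the barrier: the blind forecast of 41.0 kcal/mol for the barrier in electronic energy at B3LYP-D3/TZVP in the gas phase (above the reactant as the data set optimised it on its own) came out 1.1 kcal/mol too low, which counts as a hit. On the forming bond: the blind forecast of 2.05 Å for C6-N7 at the transition state came out 0.15 Å too short, which counts as a hit. On the position of the saddle point: the blind forecast that the transition state would be late does not hold: the saddle point is early.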